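What barrier and what transition state belong to the step `CS[Si:4]SC.C[SiH3:6]>>CS[SiH:4](SC)[SiH2:6]C`?

The forecaster saw the two structures, the bonds that change, the level and the medium, and it saw no number of the calculation. The step drawn here, read from left to right, is an insertion of a silylene into the Si-H bond of a hydrosilane. The silylene in this step bears a hetero atom on its silicon. Partner A is `CS[Si:4]SC`, which bears Si4, and partner B is `C[SiH3:6]`, which bears Si6 and H6.

The drawn structures give the following. Si4 carries two methylthio groups and nothing else. Si6 carries a methyl group, two further hydrogens and H6. In the product Si4 carries both sulfur groups, the former H6 and Si6, so it goes from two bonded neighbours to four. Two bonds form, Si4-Si6 and Si4-H6, and one breaks, Si6-H6.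

The forecaster pictured Si4 with a lone pair and a vacant p orbital. The forecaster reasoned that sulfur lone pairs would donate into that vacant orbital and leave the silylene less electrophilic. The forecaster judged that the methyl group on Si6 would keep Si6-H6 a decent hydride donor. The forecaster pictured the vacant orbital engaging Si6-H6 with H6 bridging the two silicon atoms. The lone pair of Si4 should then donate into the emptying orbital on Si6 so that Si4-Si6 closes. The forecaster concluded that the barrier should exceed that of a purely alkyl silylene. The forecaster expected an early transition state. Si6-H6 should be stretched only slightly there, and Si4-Si6 should still be long. The forecaster expected the completion of the hydrogen transfer to come past the saddle point along with the shortening of Si4-Si6.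

The energy of the step comes next. What follows is electronic energy at ωB97M-V/def2-TZVP on geometries from B3LYP-D3(BJ)/def2-SVP in the gas phase wherever nothing else is named, with each barrier counted from the complex of the two partners. In the calculation, the barrier in electronic energy above the complex of the two partners in the gas phase, always with the saddle point and the minima on both sides as optimised at B3LYP-D3(BJ)/def2-SVP, comes to 20.7 kcal/mol at B3LYP-D3(BJ)/def2-SVP, 17.8 kcal/mol at M06-2X/6-311+G(d,p), 17.4 kcal/mol at M06-2X/def2-TZVP, 12.0 kcal/mol at PBE0-D3(BJ)/def2-TZVP and 17.5 kcal/mol at ωB97M-V/def2-TZVP. The blind forecast of 7.0 kcal/mol for the barrier in electronic energy above the complex of the two partners at ωB97M-V/def2-TZVP//B3LYP-D3(BJ)/def2-SVP in the gas phase was 10.5 kcal/mol too low.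

What does the climb cost each partner? The electronic distortion energy of partner B at B3LYP-D3(BJ)/def2-SVP in the gas phase, 22.8 kcal/mol, is larger than that of partner A, 17.9 kcal/mol. The computed structures then bring the distorted partners together with an electronic interaction energy of -25.8 kcal/mol between the two distorted partners at the transition state at B3LYP-D3(BJ)/def2-SVP in the gas phase. For the frontier orbitals of the separate partners, the gap from the HOMO of partner A to the LUMO of partner B at B3LYP-D3(BJ)/def2-SVP, 7.5 eV, is larger than the gap from the HOMO of partner B to the LUMO of partner A at B3LYP-D3(BJ)/def2-SVP, 7.1 eV. The step as a whole comes out with a reaction energy in electronic energy between the minima at the two ends of the path at ωB97M-V/def2-TZVP//B3LYP-D3(BJ)/def2-SVP in the gas phase that comes to -25.3 kcal/mol.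

The geometry of the saddle point is the next matter, bond by bond. For the breaking bond the optimised structures have an Si6-H6 distance of 1.50 Å at the reactant end of the path and an Si6-H6 distance of 1.77 Å at the transition state. The forecast of 1.62 Å for Si6-H6 was 0.15 Å too short. For the forming bond between the two silicon atoms the optimised structures have an Si4-Si6 distance of 2.42 Å and an Si4-Si6 distance of 2.35 Å at the product end of the path. The blind forecast of 2.85 Å for Si4-Si6 at the transition state was 0.43 Å too long. The remaining bond, the new one to H6, stands at an Si4-H6 distance of 1.65 Å and an Si4-H6 distance of 1.49 Å at the product end of the path. Side by side at the saddle point, Si4-H6 at the transition state, 1.65 Å, is shorter than Si6-H6, 1.77 Å.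

The path itself remains to be described. The path runs in one stage. By bond order is meant the Wiberg bond order in the IAO basis, by charge the IAO charge, at B3LYP-D3(BJ)/def2-SVP. The saddle point carries a bond order of 0.60 for Si4-Si6 at the transition state, a bond order of 0.60 for Si4-H6 and a bond order of 0.34 for Si6-H6. At the transition state, Si4-H6 and Si6-H6 are about equally far along. On average the three forming and breaking bonds stand at 65% of their change in bond order at the transition state. The blind forecast that the transition state would be early does not hold: the transition state is late.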